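Let us start with what the forecaster had in front of it: the drawn structures and the bonds that change, and none of the calculation's numbers. We put the same drawing on the board: `C[C:2](C)=[CH:5]OC(F)(F)F.C[C:7](=[O:1])[O:6][OH:4]>>C[C:2]1(C)[C@H:5](OC(F)(F)F)[O:4]1.C[C:7]([OH:1])=[O:6]`. As drawn, from left to right, this step is an epoxidation of an alkene by a peracid (the Prilezhaev reaction). Partner A is `C[C:2](C)=[CH:5]OC(F)(F)F`, which bears C2 and C5, and partner B is `C[C:7](=[O:1])[O:6][OH:4]`, which bears O1, O4, O6, C7 and H4.

We read the drawing slowly. C2 carries two methyl groups. C5 carries one hydrogen and an oxygen that bears the trifluoromethyl group. On partner B, O4 is the peroxide oxygen that holds H4, and O6 links it to C7, the carbonyl carbon with O1. Three bonds form: C2-O4, C5-O4 and H4-O1. Two break: O4-H4 and O4-O6. C2-C5 drops to a single bond, O6-C7 rises to a double bond, and C7-O1 drops to a single bond. The first product on the right holds a three-membered ring.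

Now we follow the forecaster's thinking. The forecaster reasoned that the trifluoromethyl group would drain the donation of the ether oxygen on C5 but leave enol-ether character on that carbon. The forecaster judged partner A to be nucleophilic and the oxygen transfer to be electrophilic. The barrier should then lie below that of a plain trialkylalkene. The forecaster reasoned that the free-energy barrier would also include an entropic cost for bringing two molecules together. The forecaster inferred an early transition state from the electron-rich alkene and the strongly exergonic reaction. O4-O6 should then be only modestly stretched. H4 should still sit essentially on O4.

Now we turn to the calculation, and we fix its ground rules before anything else: unless the sentence names something else, read every energy as free energy (low modes after Grimme, 1 M) at B3LYP-D3(BJ)/def2-TZVP on geometries from B3LYP-D3(BJ)/def2-SVP in the gas phase and every barrier as measured from the separated molecules. For the reaction as a whole, the calculation has a reaction energy that comes to -47.8 kcal/mol in free energy (low modes after Grimme, 1 M) between the separate, relaxed molecules of the two sides at B3LYP-D3(BJ)/def2-TZVP//B3LYP-D3(BJ)/def2-SVP in the gas phase. The saddle point between the two sides carries a single imaginary frequency of 425i cm-1. How high is the climb to it? In the calculation, on the geometries optimised at B3LYP-D3(BJ)/def2-SVP, the saddle point's and those of the minima on both sides, the barrier in free energy (low modes after Grimme, 1 M) above the separated molecules in the gas phase comes to 20.9 kcal/mol at B3LYP-D3(BJ)/def2-SVP, 34.5 kcal/mol at M06-2X/6-31G(d), 33.2 kcal/mol at ωB97M-V/def2-TZVP, 30.5 kcal/mol at ωB97X-D/6-311+G(d,p) and 23.8 kcal/mol at B3LYP-D3(BJ)/def2-TZVP. The blind forecast of 17.0 kcal/mol for the barrier in free energy (low modes after Grimme, 1 M) above the separated molecules at B3LYP-D3(BJ)/def2-TZVP//B3LYP-D3(BJ)/def2-SVP in the gas phase turned out 6.8 kcal/mol too low.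

Next we look at the geometry of that saddle point, beginning with the peroxide link. O4-O6 starts from an O4-O6 distance of 1.43 Å at the reactant end of the path and stands at an O4-O6 distance of 1.85 Å at the transition state. The forecast of 1.85 Å for O4-O6 turned out exactly right, which counts as a hit. Turning to the proton, the optimised structure has an O4-H4 distance of 1.02 Å and an H4-O1 distance of 1.58 Å. The forecast of 1.65 Å for H4-O1 turned out 0.07 Å too long, which counts as a hit. At the two carbons, C2-O4 at the transition state, 2.12 Å, is longer than C5-O4, 2.04 Å.

What does reaching this shape cost each partner? The electronic distortion energy of partner B at B3LYP-D3(BJ)/def2-SVP in the gas phase, 28.6 kcal/mol, is larger than that of partner A, 2.1 kcal/mol. The distorted pair then meets with an electronic interaction energy of -20.4 kcal/mol between the two distorted partners at the transition state at B3LYP-D3(BJ)/def2-SVP in the gas phase. We can also look at the frontier orbitals of the two partners: the gap from the HOMO of partner B to the LUMO of partner A at B3LYP-D3(BJ)/def2-SVP, 8.0 eV, is larger than the gap from the HOMO of partner A to the LUMO of partner B at B3LYP-D3(BJ)/def2-SVP, 6.3 eV.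

Now for how far each bond has come, and for the charge. Charges are IAO charges and bond orders are Wiberg bond orders in the IAO basis, at B3LYP-D3(BJ)/def2-SVP. Charge moves between the partners: partner A has given up 0.37 e of charge at the transition state, and partner B has taken up 0.37 e of charge at the transition state. Within partner B we look at O6, which has -0.15 e on O6 at the reactant end of the path and -0.35 e on O6 at the transition state. At the two carbons, the bond order of C2-O4 at the transition state, 0.27, and that of C5-O4, 0.30, are about the same. On the peroxide side, O4-O6 has made 49% of its change in bond order at the transition state. For the transfer of the proton, along the path H4-O1 and O4-H4 change together. Set beside the peroxide link, along the path O4-O6 changes before O4-H4. And the whole set of changing bonds? The several forming and breaking bonds have made 28% of their change in bond order on average at the transition state. The blind forecast that the transition state would be early holds: the transition state is early.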